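The bond to be made in `C[C:5]#[N+:9][N-:8][C:7](c1cccc(Cl)c1)=[CH2:6]>>C[C:5]1=[N:9][N:8]=[C:7](c2cccc(Cl)c2)[CH2:6]1` is C5-C6, and the bonds to be redrawn are C5-N9, N8-C7 and C7-C6. The step drawn here, read from left to right, is a 1,5-electrocyclisation of an N-vinyl nitrile imine. The reactant is an open chain with two formal charges, positive on N9 and negative on N8. One end of the chain is C5, triply bonded to N9; the other is the methylene carbon C6, doubly bonded to C7, and N8 stands between N9 and C7. The product carries no formal charge, and its ring has five atoms, two of them adjacent nitrogens. The new bond C5-C6 joins the two chain ends. C7-C6 drops to a single bond, and N8-C7 rises to a double bond. C5-N9 is drawn as a double bond on the product side. No connection between atoms is gone on the product side. C5 carries a methyl group and C7 a meta-chlorophenyl group, while C6 carries two hydrogens. The comparison is of electronic energies in the gas phase; reaction energies are differences between the reactant and the product, each at its lowest located minimum; the geometries come from B3LYP-D3(BJ)/def2-SVP and stay the same at both levels. This step's reaction energy is -45.8 kcal/mol at M06-2X/def2-TZVP and -51.3 kcal/mol at ωB97M-V/def2-TZVP: a shift of -5.5 kcal/mol. For this class (133 counted steps), the median shift is -5.8 kcal/mol and eight of ten fall between -6.5 kcal/mol and -5.1 kcal/mol; this step is among those counted and lies inside that span. As to a further step of the class, the reaction energy at ωB97M-V/def2-TZVP is estimated as the one at M06-2X/def2-TZVP less 5.8 kcal/mol, give or take 0.7 kcal/mol, as far as that span reaches from the median; the margin tells how well the one level can stand in for the other in this class, not how accurate either is. For this step the rule yields -45.8 kcal/mol less 5.8 kcal/mol, that is -51.6 kcal/mol, where ωB97M-V/def2-TZVP gives -51.3 kcal/mol; the difference, 0.3 kcal/mol, is inside the margin.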